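`COC(OC)[C:9]#[N+:4][N-:6][CH:3]=[CH2:5]`

Which bonds have to be made and broken among C9, N4, N6, C3 and C5 in `COC(OC)[C:9]#[N+:4][N-:6][CH:3]=[CH2:5]>>COC(OC)[C:9]1=[N:4][N:6]=[CH:3][CH2:5]1`? The step drawn here, read from left to right, is a 1,5-electrocyclisation of an N-vinyl nitrile imine.

Take the left side and read it along the chain. What sits on C9? One substituent, a carbon with one hydrogen and two methoxy groups, and C9 itself bears no hydrogen. C9 is joined to N4 by a triple bond, and N4 bears the formal plus charge. N4 is joined by a single bond to N6, which bears the formal minus charge. N6 is joined by a single bond to C3. C3 carries one hydrogen and a double bond to C5, the methylene end of the vinyl group, with two hydrogens on it. So the open chain has C9 at one end and C5 at the other.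

Now the right side: what is new there? C9-C5 forms, and this new bond closes a five-membered ring of C9, N4, N6, C3 and C5. What becomes of the multiple bonds? C9-N4 drops to a double bond, C3-C5 drops to a single bond, and N6-C3 rises to a double bond. Does any atom leave? None does: one hydrogen stays on C3, two stay on C5, and the product as drawn is neutral, with formal charges on neither N4 nor N6. The carbon with the two methoxy groups stands on C9, outside the ring.

In this class one molecule passes through the saddle point; level, geometries and harmonic frequencies: B3LYP-D3(BJ)/def2-SVP, gas phase; both barriers count from the reactant at its lowest located minimum. Vibrations keep half a quantum each even at absolute zero: the zero-point energy; its change on the way to the saddle point goes into the barrier. The barrier goes from 16.5 kcal/mol in electronic energy to 15.8 kcal/mol with zero-point energy: by -0.7 kcal/mol. In the 99 reactions counted for this class the median correction is -0.7 kcal/mol, four in five from -0.8 kcal/mol to -0.5 kcal/mol. Among these reactions a correction of -0.7 kcal/mol brought the electronic barrier to the one with zero-point energy, within a margin of 0.2 kcal/mol, in at least four cases in five. For this reaction the median correction gives 15.8 kcal/mol, the computed barrier 15.8 kcal/mol: a gap of 0.0 kcal/mol, inside the margin.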